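`[N-:3]=[N+:1]=[O:9].COC[C:2](C(=O)OC)=[CH2:8]`

The ring in which the bonds change has five atoms at the saddle point: N3, N1 and O9 of `[N-]=[N+]=O`, and C2 and C8 of the alkene `C=C(COC)C(=O)OC`. The labelled reaction is `[N-:3]=[N+:1]=[O:9].COC[C:2](C(=O)OC)=[CH2:8]>>COC[C@@:2]1(C(=O)OC)[O:9][N:1]=[N:3][CH2:8]1`. Two bonds form, O9-C2 and N3-C8. The oxygen end of the triatomic partner thus attaches to the carbon that carries the ester group and the methoxymethyl group, while the terminal nitrogen attaches to the methylene end. C2-C8 drops to a single bond, and so does N1-O9. The product `COC[C@:2]1(C(=O)OC)[CH2:8][N:3]=[N:1][O:9]1` is drawn as a five-membered heterocycle in which C2 has become a stereocentre bearing four different substituents. In the shape found for the transition state, the ester carbonyl group is s-cis to the reacting C2-C8 double bond.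

The saddle point and the minima on both sides were optimised at B3LYP-D3(BJ)/def2-SVP in the gas phase. Every other level discussed below enters as a single point on those structures. What this case allows one to ask is limited and specific. How does the barrier of this one cycloaddition differ when the energies are re-evaluated at the two other levels? And how does the reaction energy differ? On the convention used throughout, barriers are counted from the separated molecules; unless something else is named they are given in electronic energy, in the gas phase, at B3LYP-D3(BJ)/def2-SVP.

The shifts are taken up ahead of the absolute values, beginning with the level that keeps the name of the geometry's own functional. In the calculation, set against B3LYP-D3(BJ)/def2-SVP, B3LYP-D3(BJ)/6-31G(d)//B3LYP-D3(BJ)/def2-SVP lowers the barrier, counted from the separated molecules, by 1.7 kcal/mol, both in electronic energy in the gas phase. For the remaining level, set against B3LYP-D3(BJ)/def2-SVP, ωB97X-D/6-311+G(d,p)//B3LYP-D3(BJ)/def2-SVP raises the barrier, counted from the separated molecules, by 5.3 kcal/mol, both in electronic energy in the gas phase.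

The absolute values can now be placed beside these shifts, in the same order of levels. As computed, the barrier in electronic energy above the separated molecules in the gas phase, always with the saddle point and the minima on both sides as optimised at B3LYP-D3(BJ)/def2-SVP, comes to 22.4 kcal/mol at B3LYP-D3(BJ)/def2-SVP, 20.7 kcal/mol at B3LYP-D3(BJ)/6-31G(d) and 27.6 kcal/mol at ωB97X-D/6-311+G(d,p).

The reaction energies were treated in the same way and are given without further interpretation. The geometry's own level yields a reaction energy of -6.1 kcal/mol in electronic energy between the separate, relaxed molecules of the two sides at B3LYP-D3(BJ)/def2-SVP in the gas phase. The single points with the second basis set give a reaction energy of -10.4 kcal/mol in electronic energy between the separate, relaxed molecules of the two sides at B3LYP-D3(BJ)/6-31G(d)//B3LYP-D3(BJ)/def2-SVP in the gas phase. The third level returns a reaction energy of -8.8 kcal/mol in electronic energy between the separate, relaxed molecules of the two sides at ωB97X-D/6-311+G(d,p)//B3LYP-D3(BJ)/def2-SVP in the gas phase.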